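Start with what sits on the reacting atoms. In `CC(C)[C:8]#[N+:4][O-:1]` the carbon C8 carries an isopropyl group and is joined through N4 to the oxygen O1, with the formal positive charge on nitrogen and the negative one on oxygen. In `C/[CH:3]=[CH:7]/Br` the alkene carbon C3 bears a methyl group and C7 bears bromine, the two on opposite sides of the double bond. In the product `CC(C)[C:8]1=[N:4][O:1][C@@H:3](C)[C@@H:7]1Br` C8-C7 is a new bond and O1-C3 is a new bond. The molecule as drawn now holds a ring of five atoms, with bromine next to the isopropyl-bearing carbon and methyl next to oxygen.

How high is the hill? The forecaster reasoned that the nitrile oxide has to bend and the alkene has to give up its pi bond while the new bonds are only partly made. It thought that the isopropyl group, the bromine and the methyl group would each hamper the addition a little, so that the barrier should lie somewhat above that of a plain terminal alkene. For the energy of reaction, the forecaster argued that two sigma bonds replace pi bonding and that a good deal of energy should therefore be released. It expected the neighbouring bromine and methyl groups in the ring to take a little of that back.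

Before any value, the convention: what follows is electronic energy at ωB97M-V/def2-TZVP on geometries from B3LYP-D3(BJ)/def2-SVP in the gas phase wherever nothing else is named, with each barrier counted from the separated molecules. For this saddle point the calculation finds a 13.3 kcal/mol barrier in electronic energy above the separated molecules at ωB97M-V/def2-TZVP//B3LYP-D3(BJ)/def2-SVP in the gas phase. On the height of the hill, the blind forecast of 15.0 kcal/mol for the barrier in electronic energy above the separated molecules at ωB97M-V/def2-TZVP//B3LYP-D3(BJ)/def2-SVP in the gas phase was 1.7 kcal/mol too high, which counts as a hit. The product side comes out as a -50.9 kcal/mol reaction energy in electronic energy between the separate, relaxed molecules of the two sides at ωB97M-V/def2-TZVP//B3LYP-D3(BJ)/def2-SVP in the gas phase. The blind forecast of -41.0 kcal/mol for the reaction energy in electronic energy between the separate, relaxed molecules of the two sides at ωB97M-V/def2-TZVP//B3LYP-D3(BJ)/def2-SVP in the gas phase was 9.9 kcal/mol too high.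

That barrier is one of several correct readings of the same saddle point. The first thing to ask is where the count starts. The two partners can settle into a complex on their way in, and from that starting point the climb is a 19.2 kcal/mol barrier in electronic energy above the complex of the two partners at ωB97M-V/def2-TZVP//B3LYP-D3(BJ)/def2-SVP in the gas phase.

Next, the method applied to the same geometries: the barrier in electronic energy above the separated molecules in the gas phase, always with the saddle point and the minima on both sides as optimised at B3LYP-D3(BJ)/def2-SVP, comes to 8.7 kcal/mol at B3LYP-D3(BJ)/def2-SVP, 9.1 kcal/mol at PBE0-D3(BJ)/def2-SVP, 11.5 kcal/mol at PBE0-D3(BJ)/def2-TZVP and 13.3 kcal/mol at ωB97M-V/def2-TZVP. Against the level of the geometries, going from B3LYP-D3(BJ)/def2-SVP to PBE0-D3(BJ)/def2-SVP//B3LYP-D3(BJ)/def2-SVP, in electronic energy in the gas phase, moves the barrier, counted from the separated molecules, by 0.4 kcal/mol, which counts as about the same. With the triple-zeta basis, going from B3LYP-D3(BJ)/def2-SVP to PBE0-D3(BJ)/def2-TZVP//B3LYP-D3(BJ)/def2-SVP, in electronic energy in the gas phase, raises the barrier, counted from the separated molecules, by 2.9 kcal/mol.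

Last comes the medium. For the polar solvent, going from the gas phase to the SMD (solvation model based on density) continuum model of acetonitrile at B3LYP-D3(BJ)/def2-SVP, in electronic energy, raises the barrier, counted from the separated molecules, by 2.0 kcal/mol. For the nonpolar one, going from the gas phase to the SMD (solvation model based on density) continuum model of toluene at B3LYP-D3(BJ)/def2-SVP, in electronic energy, raises the barrier, counted from the separated molecules, by 1.9 kcal/mol.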